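One bond has to be made and one has to be broken in `FC(F)C/[C:4](=[O+:1]/[O-:5])[CH2:3]C(F)F>>FC(F)C/[C:4]([O:1][OH:5])=[CH:3]\C(F)F`. H3-O5 forms. H3-C3 breaks. The skeleton changes as well: C3-C4 rises to a double bond, and C4-O1 drops to a single bond. On the left O1 carries a formal positive charge and O5 a formal negative one; on the right both formal charges are gone. As drawn, from left to right, this step is a 1,4-shift of a hydrogen from the syn alkyl group of a carbonyl oxide to its end oxygen.

A careful reader wants several things settled before accepting any single figure. How high is the saddle point? From which starting point is that height taken? What happens to it when the method for the energy is replaced and the geometries are kept? What does a surrounding continuum do to it? The meaning of the number has to be pinned down at the outset. Energies are given in electronic energy at ωB97M-V/def2-TZVP//B3LYP-D3(BJ)/def2-SVP in the gas phase, unless something else is named, and a barrier is counted from the reactant at its lowest located minimum.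

On that footing this step has a 15.5 kcal/mol barrier in electronic energy above the reactant at its lowest located minimum at ωB97M-V/def2-TZVP//B3LYP-D3(BJ)/def2-SVP in the gas phase. That figure is one count, and every count needs a start. The path itself begins at a minimum at its reactant end, and the saddle point carries a 13.9 kcal/mol barrier in electronic energy above the minimum at the reactant end of the path at ωB97M-V/def2-TZVP//B3LYP-D3(BJ)/def2-SVP in the gas phase. Anyone who meets a barrier for this step has to ask which of these two is meant.

Next comes the method: keeping the structures of the saddle point and of the minima on both sides as B3LYP-D3(BJ)/def2-SVP gave them, the barrier in electronic energy above the reactant at its lowest located minimum in the gas phase is 15.9 kcal/mol at B3LYP-D3(BJ)/def2-SVP, 16.9 kcal/mol at M06-2X/6-311+G(d,p), 16.6 kcal/mol at M06-2X/def2-TZVP, 17.2 kcal/mol at ωB97X-D/def2-TZVP and 15.5 kcal/mol at ωB97M-V/def2-TZVP. What does each replacement do, set against the level that produced the geometries? Take the first replacement: going from B3LYP-D3(BJ)/def2-SVP to M06-2X/6-311+G(d,p)//B3LYP-D3(BJ)/def2-SVP, in electronic energy in the gas phase, moves the barrier, counted from the reactant at its lowest located minimum, by 1.0 kcal/mol, which counts as about the same. Then, going from B3LYP-D3(BJ)/def2-SVP to M06-2X/def2-TZVP//B3LYP-D3(BJ)/def2-SVP, in electronic energy in the gas phase, moves the barrier, counted from the reactant at its lowest located minimum, by 0.7 kcal/mol, which counts as about the same. One comparison of this kind remains: going from B3LYP-D3(BJ)/def2-SVP to ωB97X-D/def2-TZVP//B3LYP-D3(BJ)/def2-SVP, in electronic energy in the gas phase, raises the barrier, counted from the reactant at its lowest located minimum, by 1.3 kcal/mol.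

What about the surroundings of the molecule? Two continuum models are available here, each for two solvents. Going from the gas phase to a conductor-like polarizable continuum model of acetonitrile at B3LYP-D3(BJ)/def2-SVP, in electronic energy, raises the barrier, counted from the reactant at its lowest located minimum, by 1.3 kcal/mol. Going from the gas phase to the SMD (solvation model based on density) continuum model of acetonitrile at B3LYP-D3(BJ)/def2-SVP, in electronic energy, raises the barrier, counted from the reactant at its lowest located minimum, by 1.1 kcal/mol. The other solvent gets the same two treatments. Going from the gas phase to a conductor-like polarizable continuum model of toluene at B3LYP-D3(BJ)/def2-SVP, in electronic energy, moves the barrier, counted from the reactant at its lowest located minimum, by 0.7 kcal/mol, which counts as about the same. Going from the gas phase to the SMD (solvation model based on density) continuum model of toluene at B3LYP-D3(BJ)/def2-SVP, in electronic energy, moves the barrier, counted from the reactant at its lowest located minimum, by 0.4 kcal/mol, which counts as about the same.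

One question is left: where does the step lead? The product `[OH:5][O:1]/[C:4](=[CH:3]/C(F)F)CC(F)F` carries the former H3 on O5. The step has a -20.4 kcal/mol reaction energy in electronic energy between the minima at the two ends of the path at ωB97M-V/def2-TZVP//B3LYP-D3(BJ)/def2-SVP in the gas phase. The path also has a -17.0 kcal/mol reaction energy in electronic energy between the minima at the two ends of the path at B3LYP-D3(BJ)/def2-SVP in the gas phase.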